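Question: how does `C[C:9]1=[C:7](C)[CH2:2][S:5](=O)(=O)[CH2:8]1` release `O=S=O` and become `C=C(C)C(=C)C`, where on the path does the transition state lie, and how high is the barrier?

Start with the drawn structures. The reactant is a five-membered ring made of S5, the methylene carbons C2 and C8, and the two carbons C7 and C9, which are joined by a double bond. S5 carries two oxygen atoms. C7 and C9 each carry a methyl group, so the methyl groups stand next to the methylene carbons and not on them. C2 is bonded to S5 and C7; C8 is bonded to S5 and C9. With labels the step is `C[C:9]1=[C:7](C)[CH2:2][S:5](=O)(=O)[CH2:8]1>>C[C:9]([C:7](C)=[CH2:2])=[CH2:8].O=[S:5]=O`. C2-S5 breaks and C8-S5 breaks. C2-C7 rises to a double bond, C9-C8 rises to a double bond, and C7-C9 drops to a single bond. The two sides of the ring are drawn alike.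

What would one expect from this alone? The forecaster reasoned that the methyl groups do not tell the two carbon-sulfur bonds apart. Since the ring is symmetric with respect to these bonds, it expected both to lengthen in step and to change together. The forecaster thought that trading two sigma bonds to sulfur for one further pi bond plus conjugation should cost electronic energy. It reasoned that a step of this kind should have its transition state toward the product side, and it guessed a late one. For the barrier, the forecaster assumed that the extrusion should call for heating without extreme conditions, and it expected the methyl groups to bring the value down slightly. The forecaster pictured a single transition state with no intermediate, a path that would run in one stage.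

Now follow the computed path from the ring toward the fragments. Two conventions come in here: barriers are counted from the minimum at the reactant end of the path; unless something else is named they are given in electronic energy, in the gas phase, at B3LYP-D3(BJ)/def2-SVP, and bond orders are Wiberg bond orders in the IAO basis. The thing to look at on the way up is the pair of bonds that tie S5 to the methylene carbons. 26% into the stretch of the path in which the bonds change, the electronic energy at B3LYP-D3(BJ)/def2-SVP in the gas phase stands at 15.0 kcal/mol above the minimum at the reactant end of the path; C2-S5 is 1.97 Å long (bond order 0.63), C8-S5 is 2.09 Å long (0.57).

Where is the top of the path? The transition state comes at 50% of the stretch of the path in which the bonds change. On its position, the blind forecast that the transition state would be late does not hold: judged by how far the bond changes have come, the transition state is central. The climb to this point comes out as a 21.5 kcal/mol barrier in electronic energy above the minimum at the reactant end of the path at B3LYP-D3(BJ)/def2-SVP in the gas phase. A single-point energy on the same geometries yields a 35.2 kcal/mol barrier in electronic energy above the minimum at the reactant end of the path at ωB97M-V/def2-TZVP//B3LYP-D3(BJ)/def2-SVP in the gas phase. The blind forecast of 33.0 kcal/mol for the barrier in electronic energy above the minimum at the reactant end of the path at B3LYP-D3(BJ)/def2-SVP in the gas phase came out 11.5 kcal/mol too high.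

Beyond the top, look again at the same two distances from S5 and at what remains of their bond orders. 75% into the stretch of the path in which the bonds change, the electronic energy at B3LYP-D3(BJ)/def2-SVP in the gas phase stands at 16.2 kcal/mol above the minimum at the reactant end of the path; C2-S5 is 2.50 Å long (bond order 0.17), C8-S5 is 2.62 Å long (0.12).

Is there any resting place between ring and fragments? The blind forecast that the path would run in one stage holds: the path runs in one stage.

That leaves the sequence of the two breaking bonds. In the calculation C2-S5 reaches half of its change at 51% of the stretch of the path in which the bonds change, and C8-S5 reaches half of its change at 45% of that stretch. The blind forecast that the two bonds would change together along the path has the numbers leaning against it: they put C8-S5 ahead of C2-S5, though not by enough on every measure for a firm call.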